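`[H]/N=[C:6](\C)[O:9]/[C:5](C)=[CH:4]/O`

C6-C4 has to be made and C6-O9 has to be broken in this reaction: `[H]/N=[C:6](\C)[O:9]/[C:5](C)=[CH:4]/O>>[H]/N=[C:6](\C)[C@@H:4](O)[C:5](C)=[O:9]`. What changes in this step is this: a carbon-carbon bond forms, a carbon-oxygen bond breaks, a carbon-oxygen single bond becomes a double bond and a carbon-carbon double bond becomes a single bond; the class of this step holds steps that start from one molecule, taken from a public data set and computed anew, that share one pattern of such changes with it. The sorting looks at the changing bonds and at which of them share an atom, at nothing beyond in the molecule; the members hold up to 10 non-hydrogen atoms.

What is the reactant? It is one open chain, with no ring anywhere in the drawing. O9 links two carbons. On one side stands C6, which carries a methyl group and a double bond to a nitrogen that bears a hydrogen. On the other side stands C5, which carries a methyl group and a double bond to C4. C4 carries a hydrogen and a hydroxyl group, and this end of the chain is an enol.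

What has to happen at these four atoms? C6 is the carbon that changes its partner: C6-O9 breaks and the new bond C6-C4 forms, in the same step. C5-O9 rises to a double bond, and C5-C4 drops to a single bond. At the saddle point the reacting atoms C6, C4, C5 and O9 form a ring of four atoms.

What is new in the product? A carbon chain now runs through C4, which joins C6 and C5 and is a stereocentre, and O9 is the ketone oxygen on C5.

In this class one molecule passes through the saddle point; its barriers here are measured from the minimum at the reactant end of the path, at B3LYP-D3(BJ)/def2-SVP, gas phase, on that level's own geometries and harmonic frequencies. Vibrations keep half a quantum each even at absolute zero: the zero-point energy; its change on the way to the saddle point goes into the barrier. -3.0 kcal/mol: that is the correction of this step, whose barrier is 63.4 kcal/mol in electronic energy and 60.4 kcal/mol with zero-point energy. 79 of this class's steps give a median correction of -2.3 kcal/mol; their middle four fifths span -3.1 kcal/mol to -1.4 kcal/mol; the step told here lies inside that range. On a further step of the class take 2.3 kcal/mol off the electronic barrier and keep a margin of 0.9 kcal/mol: that held in at least four of five counted steps. Here: 61.1 kcal/mol with the median correction, 60.4 kcal/mol by the calculation: 0.7 kcal/mol apart, inside the margin.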